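Which bonds have to be made and which broken in `COC(OC)[C:6]#[N+:3][S-:9].FC(F)(F)[C:4]#[CH:1]>>COC(OC)[c:6]1[n:3][s:9][cH:1][c:4]1C(F)(F)F`? Two bonds form, C6-C4 and S9-C1, and the drawing has no bond that breaks outright. Look at what each atom carries on the left. In the sulfur-bearing molecule C6 is triple-bonded to N3, N3 bears a formal positive charge, S9 bears a formal negative one, and C6 also holds a carbon with two methoxy groups. In the other molecule C4 carries the trifluoromethyl group, C1 carries a hydrogen, and a triple bond joins the two. On the right the formal charges are gone. C6-N3 and C4-C1 both stand in a ring there. That ring has five members, and you can walk round it: C6, N3, S9, C1, C4. Where does the trifluoromethyl group end up? On C4, next to C6.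

As drawn, from left to right, this step is a 1,3-dipolar cycloaddition of a nitrile sulfide to an alkyne.

Two questions are open now. How high is the barrier for this step, and how far does that number differ from one level to another? The saddle point and the minima on both sides were optimised at B3LYP-D3(BJ)/def2-SVP in the gas phase; every other level here is a single point on those structures. Barriers are counted from the separated molecules; unless something else is named they are given in electronic energy, in the gas phase, at B3LYP-D3(BJ)/def2-SVP.

So what does the geometry's own level give? The calculation finds a 0.1 kcal/mol barrier in electronic energy above the separated molecules at B3LYP-D3(BJ)/def2-SVP in the gas phase. Let the two partners meet first, and the climb comes out as a 9.8 kcal/mol barrier in electronic energy above the complex of the two partners at B3LYP-D3(BJ)/def2-SVP in the gas phase. Counted from the complex of the two partners the barrier in electronic energy at B3LYP-D3(BJ)/def2-SVP in the gas phase is 9.7 kcal/mol higher than counted from the separated molecules. Keep basis-set superposition in mind: with a double-zeta basis, partners that sit close use each other's basis functions, so the complex and the saddle point both come out a few kcal/mol too low relative to the separated molecules.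

And the whole step, from left to right? It comes with a reaction energy in electronic energy between the separate, relaxed molecules of the two sides at B3LYP-D3(BJ)/def2-SVP in the gas phase that comes to -90.6 kcal/mol.

Now keep the structures and change the level. What do you get for the saddle point? Here the calculation has a 5.4 kcal/mol barrier in electronic energy above the separated molecules at ωB97M-V/def2-TZVP//B3LYP-D3(BJ)/def2-SVP in the gas phase. The step as a whole carries a reaction energy in electronic energy between the separate, relaxed molecules of the two sides at ωB97M-V/def2-TZVP//B3LYP-D3(BJ)/def2-SVP in the gas phase that comes to -95.4 kcal/mol. How large is the shift? In electronic energy in the gas phase, the change from B3LYP-D3(BJ)/def2-SVP to ωB97M-V/def2-TZVP//B3LYP-D3(BJ)/def2-SVP raises the barrier, counted from the separated molecules, by 5.2 kcal/mol.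

One level remains. For the saddle point you now read an 8.2 kcal/mol barrier in electronic energy above the separated molecules at ωB97X-D/def2-TZVP//B3LYP-D3(BJ)/def2-SVP in the gas phase. The step as a whole carries a reaction energy in electronic energy between the separate, relaxed molecules of the two sides at ωB97X-D/def2-TZVP//B3LYP-D3(BJ)/def2-SVP in the gas phase that comes to -92.5 kcal/mol. And the shift this time? In electronic energy in the gas phase, the change from B3LYP-D3(BJ)/def2-SVP to ωB97X-D/def2-TZVP//B3LYP-D3(BJ)/def2-SVP raises the barrier, counted from the separated molecules, by 8.1 kcal/mol.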